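In `Fc1c(F)c(F)c([C:8]#[CH:2])c(F)c1F.C1CO[BH:4]O1>>Fc1c(F)c(F)c([C:8](=[CH2:2])[B:4]2OCCO2)c(F)c1F`, the bonds to be made are C8-B4 and C2-H4, and the bond to be broken is B4-H4. As drawn, from left to right, this step is a hydroboration of an alkyne by a free monomeric borane, boron and hydrogen adding to one side over four centres.

What are the two molecules on the left? The alkyne `[CH:2]#[C:8]c1c(F)c(F)c(F)c(F)c1F` has a benzene ring that carries five fluorine atoms, and the sixth ring carbon holds C8. C8 is joined to C2 by a triple bond, and C2 bears one hydrogen. The two ends of this triple bond differ as drawn: one has the fluorinated ring as its substituent, the other a hydrogen.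

The partner `[BH:4]1OCCO1` is a five-membered ring made of boron, two oxygens and two methylene carbons. Both oxygens are joined to B4, and H4 is the third substituent on B4.

Which alkyne carbon takes which atom? B4 stands on C8 on the product side, at the end that bears the fluorinated ring. H4 passes from B4 to C2, at the other end of the alkyne. C2 then carries two hydrogens, the former H4 and the one it bore on the left.

What is the molecule on the right? The two molecules of the left appear as the single alkene `[CH2:2]=[C:8]([B:4]1OCCO1)c1c(F)c(F)c(F)c(F)c1F`, with a methylene end at C2. The triple bond C8-C2 of the left is drawn double here. C8 has three neighbours: C2, B4 and the carbon of the fluorinated ring. B4 is bonded to C8 and to the two ring oxygens.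

The geometries come from B3LYP-D3(BJ)/def2-SVP and stay the same at both levels; the comparison is of electronic energies in the gas phase; by reaction energy is meant the difference between the separate, relaxed molecules of the two sides.

This step's reaction energy is -53.7 kcal/mol at B3LYP-D3(BJ)/def2-SVP and -50.9 kcal/mol at ωB97M-V/def2-TZVP, a shift of +2.8 kcal/mol.

Within the class, over 155 counted steps, the same change of level shifts the reaction energy by +3.7 kcal/mol in the median, by +2.9 kcal/mol to +4.3 kcal/mol in eight of ten; this step, one of those counted, lies under that span.

On a further step of the class, its reaction energy at B3LYP-D3(BJ)/def2-SVP plus 3.7 kcal/mol stands for the one at ωB97M-V/def2-TZVP, allowing 0.8 kcal/mol, that span's farthest reach from its median; the margin tells how well the one level can stand in for the other in this class, not how accurate either is.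

Applied to this step, the rule turns -53.7 kcal/mol into -50.0 kcal/mol (plus 3.7 kcal/mol), where ωB97M-V/def2-TZVP gives -50.9 kcal/mol, a gap of 0.9 kcal/mol, outside the margin; without the median shift the two values lie 2.8 kcal/mol apart.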